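Given `Clc1ccc([NH2:5])cc1.CC(Cl)=[C:9]=[O:1]>>C/C(Cl)=[C:9](/[NH2+:5]c1ccc(Cl)cc1)[O-:1]`, the forecaster thought of the lone pair on N5, which should reach for C9 and push electrons onto O1. The step drawn here, read from left to right, is a binding step of an addition of a nitrogen nucleophile to a heterocumulene (the nitrogen binds to the middle carbon and the zwitterion forms). Partner A is `[NH2:5]c1ccc(Cl)cc1`, which bears N5, and partner B is `CC(Cl)=[C:9]=[O:1]`, which bears O1 and C9.

The drawing can be read without any computer. Partner A has a six-membered carbon ring with an amino group at one position and a chlorine directly across from it. N5 is the nitrogen of that amino group, and it carries two hydrogens. In partner B, C9 is the middle carbon: it is double bonded to O1 on one side, and on the other side to a carbon that bears a methyl group and a chlorine. On the right of the arrow, N5 has a formal positive charge and O1 a formal negative charge. One bond forms, N5-C9, and none breaks. C9-O1 drops to a single bond.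

The forecaster reasoned that the chlorine on the ring should pull density away from N5 and leave it a somewhat weaker nucleophile, which should raise the barrier a little. The chlorine on partner B was thought to make C9 more electrophilic. The methyl group on that same carbon should push slightly the other way. From these opposing pushes the forecaster inferred a figure for the barrier above the complex of the two partners. The forecaster judged that the product should be a high-energy species and that partner B should be very reactive. It concluded that the top of the climb should come while the distance between N5 and C9 would still be long, though a high-energy product is a mistaken ground for this, since by Hammond's postulate it points to a later transition state. The forecaster pictured the bending at C9 and the pyramidalising at N5 as incomplete at that point. It concluded that the transition state should be early.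

Now to the calculation. Unless something else is named, an energy here is a free energy (low modes after Grimme, 1 atm) at B3LYP-D3(BJ)/ma-def2-SVP (with p functions on hydrogen) in a conductor-like polarizable continuum model of tetrahydrofuran, and a barrier is counted from the complex of the two partners; the geometries were optimised in that medium too. What do the frontier orbitals look like? One pairing has the HOMO of partner A at -5.9 eV at B3LYP-D3(BJ)/ma-def2-SVP (with p functions on hydrogen) and the LUMO of partner B at -2.3 eV at B3LYP-D3(BJ)/ma-def2-SVP (with p functions on hydrogen). The opposite pairing has the HOMO of partner B at -6.5 eV at B3LYP-D3(BJ)/ma-def2-SVP (with p functions on hydrogen) and the LUMO of partner A at -0.7 eV at B3LYP-D3(BJ)/ma-def2-SVP (with p functions on hydrogen). The gap from the HOMO of partner A to the LUMO of partner B at B3LYP-D3(BJ)/ma-def2-SVP (with p functions on hydrogen), 3.6 eV, is smaller than the gap from the HOMO of partner B to the LUMO of partner A at B3LYP-D3(BJ)/ma-def2-SVP (with p functions on hydrogen), 5.8 eV.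

What does the surrounding continuum do to the climb? Going from the gas phase to a conductor-like polarizable continuum model of tetrahydrofuran at B3LYP-D3(BJ)/ma-def2-SVP (with p functions on hydrogen), both on the geometries optimised in a conductor-like polarizable continuum model of tetrahydrofuran, in electronic energy, raises the barrier, counted from the separated molecules, by 1.3 kcal/mol. Beside that, going from the gas phase to a conductor-like polarizable continuum model of water at B3LYP-D3(BJ)/ma-def2-SVP (with p functions on hydrogen), both on the geometries optimised in a conductor-like polarizable continuum model of tetrahydrofuran, in electronic energy, raises the barrier, counted from the separated molecules, by 1.5 kcal/mol.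

How high is the climb from the complex? The calculation opens with a 6.9 kcal/mol barrier in free energy (low modes after Grimme, 1 atm) above the complex of the two partners at ωB97X-D/def2-TZVP//B3LYP-D3(BJ)/ma-def2-SVP (with p functions on hydrogen) in a conductor-like polarizable continuum model of tetrahydrofuran. Next comes a 5.9 kcal/mol barrier in free energy (low modes after Grimme, 1 atm) above the complex of the two partners at ωB97M-V/def2-TZVP//B3LYP-D3(BJ)/ma-def2-SVP (with p functions on hydrogen) in a conductor-like polarizable continuum model of tetrahydrofuran. After that stands a 5.5 kcal/mol barrier in free energy (low modes after Grimme, 1 atm) above the complex of the two partners at B3LYP-D3(BJ)/def2-TZVP//B3LYP-D3(BJ)/ma-def2-SVP (with p functions on hydrogen) in a conductor-like polarizable continuum model of tetrahydrofuran. Last comes a 5.3 kcal/mol barrier in free energy (low modes after Grimme, 1 atm) above the complex of the two partners at B3LYP-D3(BJ)/ma-def2-SVP (with p functions on hydrogen) in a conductor-like polarizable continuum model of tetrahydrofuran. The blind forecast of 12.0 kcal/mol for the barrier in free energy (low modes after Grimme, 1 atm) above the complex of the two partners at B3LYP-D3(BJ)/ma-def2-SVP (with p functions on hydrogen) in a conductor-like polarizable continuum model of tetrahydrofuran came out 6.7 kcal/mol too high.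

And the whole step, from one minimum to the other? Here the path shows a reaction energy of 0.6 kcal/mol in free energy (low modes after Grimme, 1 atm) between the minima at the two ends of the path at B3LYP-D3(BJ)/ma-def2-SVP (with p functions on hydrogen) in a conductor-like polarizable continuum model of tetrahydrofuran.

How far apart do the two reacting atoms stand along the way? The optimised structure on the right of the arrow has an N5-C9 distance of 1.58 Å at the product end of the path. The saddle point has an N5-C9 distance of 2.45 Å at the transition state. The forecast of 2.00 Å for N5-C9 came out 0.45 Å too short.

That leaves the question of how far the bonds have come at the top of the climb. By bond order is meant the Wiberg bond order in the IAO basis, by charge the IAO charge. The saddle point carries an N5-C9 bond order of 0.13 at the transition state and a C9-O1 bond order of 1.93. The two reacting atoms can be followed as well. The path has N5 with a charge of -0.52 e at the reactant end of the path and N5 with a charge of -0.46 e at the transition state. On the other partner it has C9 with a charge of 0.43 e at the reactant end of the path and C9 with a charge of 0.40 e at the transition state. N5-C9 has made 18% of its change in bond order. The blind forecast that the transition state would be early holds: the transition state is early.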